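Take the ring as drawn, class, and look at what sits on and beside the reacting atoms: `CC(C)C[C:4]1=[C:8](C)[CH2:1][CH:9]=[CH:7][CH2:11]1>>CC(C)C[c:4]1[c:8](C)[cH:1][cH:9][cH:7][cH:11]1.[H][H]`. C1 and C11 are the two ring carbons that give up a hydrogen, H1 from C1 and H11 from C11. They stand across the ring from each other. Beside C1 you find C8, which carries the methyl group, and beside C11 you find C4, which carries the isobutyl group. The remaining neighbours, C9 and C7, each bear a hydrogen. C4-C8 and C9-C7 are the two ring double bonds as drawn. On the right, the same six ring carbons make up an arene.

As drawn, from left to right, this step is a loss of dihydrogen from a cyclohexa-1,4-diene to an arene.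

What must change? The C1-H1 bond breaks, the H11-C11 bond breaks, and the H11-H1 bond forms.

What would you foresee from these structures alone? The forecaster reasoned that two carbon-hydrogen bonds would have to break in one event, and mistook them for strong ones, though both are doubly allylic and weak as carbon-hydrogen bonds go. It expected the gain from the arene and the new hydrogen-hydrogen bond to be only partly present at the saddle point. It thought the methyl and isobutyl groups should nearly cancel in their effects. For the end of the step, the forecaster reasoned that forming the arene would pay strongly. It thought dihydrogen a weak trade for two carbon-hydrogen bonds. It expected the balance to come out close to even, tipped slightly toward the products.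

How high is the climb, then? Fix the convention at this point: what follows is electronic energy at ωB97M-V/def2-TZVP on geometries from B3LYP-D3(BJ)/def2-SVP in the gas phase wherever nothing else is named, with each barrier counted from the reactant at its lowest located minimum. The calculation gives a barrier of 48.9 kcal/mol in electronic energy above the reactant at its lowest located minimum at ωB97M-V/def2-TZVP//B3LYP-D3(BJ)/def2-SVP in the gas phase.

The blind forecast of 48.0 kcal/mol for the barrier in electronic energy above the reactant at its lowest located minimum at ωB97M-V/def2-TZVP//B3LYP-D3(BJ)/def2-SVP in the gas phase lies 0.9 kcal/mol under the calculated value and counts as a hit.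

From where do you count? The minimum at the reactant end of the path is a starting point of its own, and from it the computed saddle point stands at a barrier of 48.9 kcal/mol in electronic energy above the minimum at the reactant end of the path at ωB97M-V/def2-TZVP//B3LYP-D3(BJ)/def2-SVP in the gas phase.

Now hold the geometries still and change the level: with the saddle point and the minima on both sides kept as optimised at B3LYP-D3(BJ)/def2-SVP, the barrier in electronic energy above the reactant at its lowest located minimum in the gas phase comes to 45.3 kcal/mol at B3LYP-D3(BJ)/def2-SVP, 45.7 kcal/mol at B3LYP-D3(BJ)/def2-TZVP, 49.8 kcal/mol at M06-2X/def2-TZVP and 48.9 kcal/mol at ωB97M-V/def2-TZVP. How far does each number sit from the value at the geometry's own level? Going from B3LYP-D3(BJ)/def2-SVP to B3LYP-D3(BJ)/def2-TZVP//B3LYP-D3(BJ)/def2-SVP, in electronic energy in the gas phase, moves the barrier, counted from the reactant at its lowest located minimum, by 0.4 kcal/mol, which counts as about the same. A second comparison runs along the same lines: going from B3LYP-D3(BJ)/def2-SVP to M06-2X/def2-TZVP//B3LYP-D3(BJ)/def2-SVP, in electronic energy in the gas phase, raises the barrier, counted from the reactant at its lowest located minimum, by 4.5 kcal/mol.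

Where does the step lead? The path has a reaction energy of -0.3 kcal/mol in electronic energy between the minima at the two ends of the path at ωB97M-V/def2-TZVP//B3LYP-D3(BJ)/def2-SVP in the gas phase. It also has a reaction energy of -2.7 kcal/mol in electronic energy between the minima at the two ends of the path at B3LYP-D3(BJ)/def2-SVP in the gas phase. The step has a reaction energy of 0.8 kcal/mol in electronic energy between the separate, relaxed molecules of the two sides at ωB97M-V/def2-TZVP//B3LYP-D3(BJ)/def2-SVP in the gas phase.

The blind forecast of -2.0 kcal/mol for the reaction energy in electronic energy between the separate, relaxed molecules of the two sides at ωB97M-V/def2-TZVP//B3LYP-D3(BJ)/def2-SVP in the gas phase lies 2.8 kcal/mol under the calculated value.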